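`Fc1ccc([CH2:4]/[CH:1]=[CH:3]\[CH:9]=[CH2:6])cc1`

The bond H4-C6 forms and the bond H4-C4 breaks: these two changes define the step that takes `Fc1ccc([CH2:4]/[CH:1]=[CH:3]\[CH:9]=[CH2:6])cc1` to `Fc1ccc(/[CH:4]=[CH:1]\[CH:3]=[CH:9]/[CH3:6])cc1`. In the reactant, H4 stands on C4, the methylene carbon that links the fluorophenyl ring to the chain, and the chain runs from C4 through C1, C3 and C9 to the terminal methylene carbon C6. The hydrogen therefore travels from one end of a chain of five carbon atoms to the other end. The drawn structures show what the carbon skeleton does in the same step. C4-C1 rises to a double bond and C1-C3 drops to a single bond. C3-C9 rises to a double bond and C9-C6 drops to a single bond. In the product C6 is a methyl group, and the new C4-C1 double bond stands directly next to the ring.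

How high does the saddle point of this hydrogen shift lie? The question has several correct answers, and each of them needs a convention. For what comes next, the level is ωB97M-V/def2-TZVP//B3LYP-D3(BJ)/def2-SVP in the gas phase and the energies are given in electronic energy, unless something else is named; a barrier is counted from the reactant at its lowest located minimum.

Counted in that way, the calculation finds a barrier of 37.8 kcal/mol in electronic energy above the reactant at its lowest located minimum at ωB97M-V/def2-TZVP//B3LYP-D3(BJ)/def2-SVP in the gas phase. From where else can the count begin? The path that leads back from the saddle point ends in a minimum of its own, and from that starting point the same saddle point has a barrier of 35.8 kcal/mol in electronic energy above the minimum at the reactant end of the path at ωB97M-V/def2-TZVP//B3LYP-D3(BJ)/def2-SVP in the gas phase.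

What do other levels give on unchanged geometries? Set side by side, on the geometries optimised at B3LYP-D3(BJ)/def2-SVP, the saddle point's and those of the minima on both sides, the barrier in electronic energy above the reactant at its lowest located minimum in the gas phase comes to 33.5 kcal/mol at B3LYP-D3(BJ)/def2-SVP, 36.9 kcal/mol at M06-2X/6-311+G(d,p), 37.4 kcal/mol at M06-2X/def2-TZVP, 37.2 kcal/mol at ωB97X-D/6-311+G(d,p) and 37.8 kcal/mol at ωB97M-V/def2-TZVP. Each value can also be read as a shift against the level of the geometry. For the first alternative, in electronic energy in the gas phase, the change from B3LYP-D3(BJ)/def2-SVP to M06-2X/6-311+G(d,p)//B3LYP-D3(BJ)/def2-SVP raises the barrier, counted from the reactant at its lowest located minimum, by 3.4 kcal/mol. With the other basis set for that functional, in electronic energy in the gas phase, the change from B3LYP-D3(BJ)/def2-SVP to M06-2X/def2-TZVP//B3LYP-D3(BJ)/def2-SVP raises the barrier, counted from the reactant at its lowest located minimum, by 3.8 kcal/mol. For the remaining comparison, in electronic energy in the gas phase, the change from B3LYP-D3(BJ)/def2-SVP to ωB97X-D/6-311+G(d,p)//B3LYP-D3(BJ)/def2-SVP raises the barrier, counted from the reactant at its lowest located minimum, by 3.7 kcal/mol.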